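Notes to self on one rearrangement, starting from the drawing: `COC(=O)c1ccc(-c2cccc[c:4]2[N+:9]#[C-:6])cc1>>COC(=O)c1ccc(-c2cccc[c:4]2[C:6]#[N:9])cc1`. The reacting atoms all sit in one corner of this molecule. C4 is a carbon of a benzene ring, and it carries the isocyano group through N9, with C6 as the terminal carbon of that group. As drawn, N9 has a formal plus charge and C6 a formal minus charge, with a triple bond between them. The ring carbon next to C4 on one side carries the second benzene ring; the ring carbon on the other side carries a hydrogen. The second ring has a methyl ester group para to the bond between the rings, and none of the labelled atoms belongs to that ring or to the ester.

On the product side C4 carries a cyano group: C6 is now the atom on the ring, N9 is the terminal atom, a triple bond is still drawn between them, and the formal charges are gone. Reactant and product are isomers: the same atoms, with one group turned end for end on the same ring carbon. Everything else in the drawing stands unchanged: the two rings, the bond between them, the ester group. Two bonds change, both at C4. C4-C6 forms, and C4-N9 breaks. C6 and N9 stay bonded on both sides of the arrow, so the group keeps its two atoms and swaps which one holds the ring.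

How high is the barrier for that swap?

Energies are electronic, at B3LYP-D3(BJ)/def2-SVP; the barrier is counted from the minimum at the reactant end of the path; each number in a solvent rests on single points at the gas-phase geometries and is set against the gas phase; 0.5 kcal/mol or less counts as about the same. The calculation gives this rearrangement a barrier of 42.2 kcal/mol in the gas phase. In the conductor-like model acetonitrile raises the barrier by 0.6 kcal/mol and toluene raises it by 0.4 kcal/mol: the second counts as about the same as in the gas phase. In SMD acetonitrile leaves the barrier unchanged to the tenth of a kcal/mol and toluene leaves it unchanged to the tenth of a kcal/mol: both count as about the same as in the gas phase. The two continuum models part most for acetonitrile: SMD gives a barrier 0.6 kcal/mol lower than the conductor-like model. Charges are IAO charges. The labelled atoms are C4, the ring carbon next to the carbon that carries the second ring, and N9 and C6, the nitrogen and the terminal carbon of the isocyano group as drawn; at them C4-C6 forms and C4-N9 breaks. Signs aside, the labelled atoms bear about as much charge at the transition state as at the reactant end of the path. In every 100 steps computed alike whose labelled atoms bear about as much charge, signs aside, at the transition state, acetonitrile in the conductor-like model lowers the barrier in 54, raises it in 13 and leaves it about the same in 33: this step belongs to the 13 with the higher barrier; in SMD acetonitrile leaves this step's barrier about the same.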